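Step to work through, as drawn: `N1(c2cncc(c2)[C:7]#[CH:5])C[C@H]2CNC[C@@H]12.c1cc(C[N:4]=[N+:3]=[N-:8])ccc1F>>C1N([C@H]2[C@@H]1CNC2)c1cc(cnc1)-[c:7]1[cH:5][n:4]([n:3][n:8]1)Cc1ccc(cc1)F`. In the substrate, C5 is the terminal alkyne carbon and carries a hydrogen. Its neighbour C7 carries the pyridine ring, and that ring also bears a bicyclic diamine. In the fluorobenzyl azide, N4 carries the benzylic methylene, N3 is the central nitrogen and N8 is the terminal nitrogen. Read left to right, the step is a cycloaddition of an azide to a terminal alkyne that gives the 1,4-triazole. Two bonds form between the partners: C5-N4 and C7-N8. No bond breaks as drawn. In the product, C5 keeps its hydrogen, C7 keeps the pyridine ring and N4 keeps the fluorobenzyl group. C5-C7, N4-N3 and N3-N8 lie in the new ring of the product.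

What would one expect from these structures? The forecaster was given the drawings, the changing bonds, the method and what was asked, and no number. The forecaster reasoned that distortion of both partners would be the main cost of the barrier. It reasoned that conjugation of the pyridine ring with the alkyne should lower that barrier slightly. The forecaster expected C5-N4 to be somewhat shorter at the transition state, because the terminal C5 could approach closely and N4 would carry a large orbital coefficient. C7-N8 should be slightly longer, since C7 would be the more encumbered carbon.

Now the calculation. Behind both energies and geometries stands a neural network potential named OrbMol v2. The potential approximates ωB97M-V/def2-TZVPD. Geometries and energies both carry a correction from a small network taught on related steps at the potential's target DFT level. The zero is the separate molecules, in gas-phase electronic energy.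

How long are the two forming bonds at the saddle point? The optimised structure has 2.11 Å for C5-N4 and 2.20 Å for C7-N8 at the saddle. The guess of 2.12 Å for C5-N4 is 0.01 Å longer than the calculated value. On the bond to the carbon bearing the pyridine ring, the forecast of 2.22 Å for C7-N8 is 0.02 Å longer than the calculated value.

Distances alone give only part of the picture, and bond orders come next. The charges and the Wiberg bond orders stem from GFN2-xTB. The forming bonds show C5-N4 with a bond order of 0.26 at the saddle and C7-N8 with a bond order of 0.25. The alkyne carbons show C5-C7 with a bond order of 2.52. Along the azide chain the calculation shows N4-N3 with a bond order of 1.46 and N3-N8 with a bond order of 2.09.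

Which partner gives electrons at the saddle point? The substrate has given up electron density at the saddle point, and the fluorobenzyl azide has taken up electron density at the transition state.

For comparison, the product picture has C5-N4 measuring 1.35 Å at the end of the path and a C7-N8 distance of 1.36 Å at the product end of the path.

Now the height of the step. The reactants face a barrier of 19.3 kcal/mol. The blind guess of 19.0 kcal/mol for the barrier lies 0.3 kcal/mol under the calculated value. The path began from one starting conformer.

Where does the step finish? The two sides differ by a reaction energy that comes to -76.1 kcal/mol between the separate, relaxed molecules of both sides.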